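Let's begin with the drawing, and read it group by group: `C[Si](C)(C)O[C@@:6]1(C)[CH:2]=[CH:3][C:8]1=O>>C[Si](C)(C)O/[C:6](C)=[CH:2]/[CH:3]=[C:8]=O`. On the left you see a ring, and that ring has four atoms. Its members are C6, C2, C3 and C8. C6 carries a methyl group and a trimethylsilyloxy group. C8 carries the carbonyl oxygen. C2 and C3 each hold one hydrogen and share the ring's double bond. Now read across to the right. The ring is open, C6 carries the same two groups, and the oxygen stays on C8, in a chain that runs C6, C2, C3, C8.

As drawn, from left to right, this step is an electrocyclic ring opening of a cyclobutenone to a vinylketene.

What has to happen to the bonds? One bond breaks, and that is C8-C6. The rest is a reshuffling along the chain. C3-C2 drops to a single bond. C8-C3 rises to a double bond. C2-C6 rises to a double bond. That leaves you with some open questions. How far has C8-C6 stretched at the transition state? Have the other three bonds moved with it? Does charge pile up at either end of the breaking bond? And what does all of this cost?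

Before we answer, you need one convention: charges are IAO charges and bond orders are Wiberg bond orders in the IAO basis, at B3LYP-D3(BJ)/def2-SVP.

Take the length of the breaking bond. The optimised structures have C8-C6 measuring 1.59 Å at the reactant end of the path and C8-C6 measuring 2.09 Å at the transition state. How much of that bond is left? The same saddle point shows a C8-C6 bond order of 0.39, and C8-C6 has made 58% of its change in bond order.

What about the other three? The bond drawn double on the left shows a C3-C2 bond order of 1.43. The two bonds drawn double on the right show a C8-C3 bond order of 1.34 and a C2-C6 bond order of 1.27.

Where does this point lie between the two ends of the step? In the calculation, this is a central transition state. And how do the bond changes run along the path? Here, along the path the bonds change in one stage.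

Now the charge question. At one end of the breaking bond the calculation assigns a charge of 0.35 e on C8 at the reactant end of the path and a charge of 0.35 e on C8 at the transition state. At the other end you find a charge of 0.19 e on C6 at the reactant end of the path and a charge of 0.17 e on C6 at the transition state.

That brings us to the energies. Unless something else is named, an energy here is an electronic energy at ωB97M-V/def2-TZVP on geometries from B3LYP-D3(BJ)/def2-SVP in the gas phase, and a barrier is counted from the reactant at its lowest located minimum. How high is the climb? The calculation arrives at a barrier of 27.8 kcal/mol above the reactant at its lowest located minimum, in electronic energy at ωB97M-V/def2-TZVP//B3LYP-D3(BJ)/def2-SVP in the gas phase. And where does the step end? It ends with a reaction energy of -3.0 kcal/mol between the reactant and the product, each at its lowest located minimum, in electronic energy at ωB97M-V/def2-TZVP//B3LYP-D3(BJ)/def2-SVP in the gas phase.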